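The forecaster thought first of how much has to happen at once when `N/N=C(\N)CC(=O)O` folds up into `NN(O)C1(N)CC1=O`. With labels the step reads `N/[N:1]=[C:9](\N)C[C:2](=O)[OH:4]>>N[N:1]([OH:4])[C:9]1(N)C[C:2]1=O`. Anyone can read the bookkeeping off the drawings. C2-C9 forms and closes a ring of three carbons. C2-O4 breaks, so the acid carbon gives up its hydroxyl group. O4-N1 forms, which puts that hydroxyl group on the nitrogen that was doubly bonded to C9. The four reacting atoms, C2, O4, N1 and C9, make up a ring of four in the transition state.

The forecaster reasoned that a four-membered arrangement of this kind would give poor overlap for handing the oxygen across. It reasoned that the closing of the small carbon ring would add its own cost along the way. The groups nearby were expected to make things worse. The forecaster argued that the acid group would give up its stabilisation as the hydroxyl group leaves, and that a hydroxyl group should be a poor leaving group when no proton moves to help it. It reasoned that the carbon-nitrogen double bond and its conjugation with the amino nitrogens would be sacrificed as well. The forecaster judged that the product should be costly to make, and it inferred that the transition state would therefore be late. For the barrier it expected a very high value, of the sort it thought right for a rearrangement of several bonds with no assisting group. For the geometry the forecaster pictured C2-C9 as already fairly short, and it pictured C2-O4 as stretched a good way beyond its starting length.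

Now to the saddle point itself. The calculation gives C2-C9 at 1.55 Å and O4-N1 at 1.90 Å and C2-O4 at 1.91 Å at the transition state. For reference, the acid starts with C2-O4 measuring 1.32 Å at the reactant end of the path, and the closed ring ends with C2-C9 measuring 1.49 Å at the product end of the path. The calculation finds a single imaginary frequency of 461i cm-1 for this structure. Within that motion, C2-O4 makes up 48% of the stretching of the three forming and breaking bonds in the imaginary mode, and O4-N1 makes up 42% of the stretching of the three forming and breaking bonds in the imaginary mode.

How far has each bond come? A word on the measures used: the bond orders are of Wiberg's kind, in the IAO basis and the charges are IAO charges, at B3LYP-D3(BJ)/def2-SVP. By that measure C2-C9 has made 85% of its change in bond order at the transition state, while O4-N1 has made 47% of its change in bond order. For the bond to the leaving oxygen, C2-O4 has made 69% of its change in bond order. Over all of them, the three forming and breaking bonds have made 67% of their change in bond order on average. The calculation also shows that the path has a single stage, and along the path C2-C9 changes before O4-N1.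

The charges tell where the electrons sit on the travelling hydroxyl group and its landing place. The calculation puts a charge of -0.47 e on O4 at the reactant end of the path and a charge of -0.28 e on N1. At the saddle point it gives a charge of -0.58 e on O4 at the transition state and a charge of -0.03 e on N1.

Then the energies, and the convention comes with them: what follows is electronic energy at ωB97M-V/def2-TZVP on geometries from B3LYP-D3(BJ)/def2-SVP in the gas phase wherever nothing else is named, with each barrier counted from the minimum at the reactant end of the path. The calculation gives a barrier of 119.4 kcal/mol in electronic energy above the minimum at the reactant end of the path at ωB97M-V/def2-TZVP//B3LYP-D3(BJ)/def2-SVP in the gas phase. The choice of functional can be checked on one geometry: the same saddle point gives a barrier in electronic energy above the minimum at the reactant end of the path in the gas phase of 116.4 kcal/mol at B3LYP-D3(BJ)/def2-SVP, 122.7 kcal/mol at M06-2X/def2-TZVP and 119.4 kcal/mol at ωB97M-V/def2-TZVP. The product end of the path lies at a reaction energy of 90.8 kcal/mol in electronic energy between the minima at the two ends of the path at ωB97M-V/def2-TZVP//B3LYP-D3(BJ)/def2-SVP in the gas phase.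

That leaves the guesses, one at a time. On the height of the climb, the blind forecast of 68.0 kcal/mol for the barrier in electronic energy above the minimum at the reactant end of the path at ωB97M-V/def2-TZVP//B3LYP-D3(BJ)/def2-SVP in the gas phase came out 51.4 kcal/mol too low. On where the saddle point sits along the way, the blind forecast that the transition state would be late holds: the transition state is late. On the bond that closes the carbon ring, the blind forecast of 1.85 Å for C2-C9 at the transition state came out 0.30 Å too long. On the bond to the departing oxygen, the forecast of 1.98 Å for C2-O4 came out 0.07 Å too long, which counts as a hit.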